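Begin at the reactant end of the path, before any bond has started to change. You have this reaction in front of you: `COC(=O)[C:7]1=[CH:10][C@@H:2]2[C:9](=O)[O:11][C@H:5]1[C:1](SC)=[C:3]2C>>COC(=O)[c:7]1[cH:10][cH:2][c:3](C)[c:1](SC)[cH:5]1.O=[C:9]=[O:11]`. As drawn, from left to right, this step is a retro-Diels-Alder loss of carbon dioxide from the bicyclic adduct of a 2-pyrone and an alkyne.

What does the reactant look like? Walk round its six-membered carbon ring: C7, C10, C2, C3, C1, C5, and back to C7. This ring has two drawn double bonds, C10-C7 and C3-C1. C2 and C5 are the bridgeheads, each with one hydrogen, and a bridge of two atoms spans them: C2 is bonded to the carbonyl carbon C9, C9 to the oxygen O11, and O11 to C5. C9 also bears a second oxygen, doubly bonded to it.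

Which groups stand at the reacting atoms? The bridge atoms C9 and O11 bear nothing beyond that carbonyl oxygen, and the bridgeheads bear only their hydrogens. The substituents stand one atom away. Next to C2 you find C3, which bears a methyl group, and C10, which bears a hydrogen. Next to C5 you find C1, which bears a methylsulfanyl group, and C7, which bears a methyl ester group.

Now read across the arrow. What has to change? Two bonds break, C2-C9 and C5-O11, and the bridge leaves as one molecule, carbon dioxide. Within that molecule, O11-C9 rises to a double bond. The six carbons stay behind as a benzene ring. C2-C10, C2-C3, C7-C5 and C5-C1, all single bonds in the reactant, gain double-bond character. C10-C7 and C3-C1, the double bonds of the reactant, give up double-bond character and become bonds of the benzene ring.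

No hydrogen moves, and every group keeps its atom. The product therefore has the methyl ester group on C7, the methylsulfanyl group on C1 and the methyl group on C3, with hydrogens on C10, C2 and C5.

How much of this change has happened at the saddle point of this step, and where does that stand among the steps of its class?

A bond's progress is the share made of its change in Wiberg bond order from end to end of the path; the energies, electronic, in the gas phase, at B3LYP-D3(BJ)/def2-SVP, count from the minimum at the reactant end of the path. This step's barrier is 15.9 kcal/mol and its reaction energy -51.1 kcal/mol. The saddle point has C2-C9 at 1.77 Å (bond order 0.63) and C5-O11 at 1.93 Å (bond order 0.44). The 372 steps of its class, computed alike, have a median of 39% for how far the two breaking bonds have come at the saddle point, and eight of ten lie between 36% and 41%; here it is 40% on the mean: this step lies at the upper edge of that span, within a point of its end. Of these steps the half with a reaction energy of -53.4 kcal/mol or under has its saddle points at a median of 39%, the other half at 39%: within a point of each other: in this class the two halves do not part; this step is of the less downhill half. Three classes, computed alike and ordered by their median reaction energies, each with that median and, behind it, the median of how far the bonds have come at its saddle points: this step's class, 372 steps: -53.4 kcal/mol, 39%; a cycloreversion of a primary ozonide to a carbonyl oxide and a carbonyl compound, 32 steps: -10.1 kcal/mol, 54%; an azide-tetrazole ring closure, 421 steps: +1.0 kcal/mol, 36%. In 0 of every 100 steps of this step's class the bond that stands in C2-C9's place is further along at the saddle point than the one in C5-O11's, in 83 the other way round; in 17 the two are level or no call can be made; in this step C5-O11 is the further along. Within 3 points of the median of this step's class: there lie eight of ten or more of its steps, and so much a next step of the class has to allow for. At the more reliable ωB97M-V/def2-TZVP the median reaction energy for the azide-tetrazole ring closure would be about -5 kcal/mol in place of +1.0 kcal/mol, so over half of the steps counted for it are downhill, not uphill.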